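Which bonds have to be made and broken to get across this reaction, `Fc1ccc[n:3][c:8]1[N:5]=[N+:4]=[N-:1]>>Fc1ccc[n:3]2[n:1][n:4][n:5][c:8]12`, and what should I allow for on its barrier?

As drawn, from left to right, this step is an azide-tetrazole ring closure.

Start with the bonds, because the answer is short. One bond has to be made, N3-N1, and no bond breaks. C8-N5, drawn single in the reactant, gains double-bond character. N4-N1 belongs to the open azide chain on the left and to the ring on the right.

Now look at where those atoms sit. The reactant is a pyridine ring with two groups on neighbouring carbons. C8 is the ring carbon bonded to the ring nitrogen N3, and it bears the azide group through N5. The ring carbon on the other side of C8 bears a fluorine atom, and the remaining three ring carbons each bear a hydrogen. The azide chain runs from N5 through N4 to the terminal N1. As drawn, N4 carries a formal positive charge and N1 a formal negative charge. N1 has one neighbour, N4, and N3 has two, C8 and a ring carbon. The chain hangs on the carbon next to N3, so its end can reach that ring nitrogen.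

The product has a new five-membered ring of four nitrogens and one carbon, fused to the six-membered ring through the atoms N3 and C8. N3 now bears three ring bonds, N1 has two nitrogen neighbours, and the formal charges are gone. The fluorine atom stays on its carbon.

Barriers from the reactant at its lowest located minimum, in electronic energy, in the gas phase, on geometries optimised at B3LYP-D3(BJ)/def2-SVP.

The barrier of this step: 21.1 kcal/mol at B3LYP-D3(BJ)/def2-SVP; 20.4 kcal/mol at ωB97M-V/def2-TZVP; the move, -0.7 kcal/mol.

Over 355 steps of the class, computed alike, that change has a median of -0.4 kcal/mol; its middle eight tenths run from -1.0 kcal/mol to +0.8 kcal/mol: this step lies inside that span.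

A small median move, -0.4 kcal/mol: on a next step of this class computed alike allow for 1.2 kcal/mol around the barrier at B3LYP-D3(BJ)/def2-SVP with the median added: so near the sum came to the barrier at ωB97M-V/def2-TZVP in eight of ten or more of these steps.

On this step itself 21.1 kcal/mol with the median added gives 20.7 kcal/mol, 0.3 kcal/mol from the 20.4 kcal/mol at ωB97M-V/def2-TZVP: within that allowance.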